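`c1ccc([N-:3][N+:8]#[CH:1])cc1.c1coc([C:4]#[N:2])n1`

Which bonds change when this nitrile imine meets this nitrile, and how high is the barrier of the step?

Let us begin with what the drawing shows, a phenyl ring on N3 and an oxazole ring on C4: `c1ccc([N-:3][N+:8]#[CH:1])cc1.c1coc([C:4]#[N:2])n1>>c1ccc(-[n:3]2[n:8][cH:1][n:2][c:4]2-c2ncco2)cc1`. As drawn, from left to right, this step is a 1,3-dipolar cycloaddition of a nitrile imine to a nitrile.

Take the two molecules one at a time. In `c1ccc([N-:3][N+:8]#[CH:1])cc1` a chain of three atoms runs N3, N8, C1. N3 carries the phenyl ring and the formal negative charge. N8 stands in the middle with the formal positive charge and bears no other group. C1 is the other end of the chain; it is joined to N8 by a triple bond, and its one substituent is a hydrogen. In `c1coc([C:4]#[N:2])n1` the reacting atoms are C4 and N2, joined by a triple bond. C4 carries the oxazole ring, attached at the ring carbon that lies between the ring oxygen and the ring nitrogen. N2 is the end of the cyano group and bears nothing else.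

Now match the ends. The chain offers N3 and C1, and the cyano group offers C4 and N2. Two bonds form: C1-N2 joins the hydrogen-bearing end of the chain to the cyano nitrogen, and N3-C4 joins the phenyl-bearing nitrogen to the cyano carbon. No bond breaks as drawn. C1-N8 and N2-C4, each drawn triple in its reactant, are ring bonds in the product. What is new in `c1ccc(-[n:3]2[n:8][cH:1][n:2][c:4]2-c2ncco2)cc1` is a triazole ring of five atoms, with the phenyl ring on N3, the hydrogen on C1 and the oxazole ring on C4, and the two formal charges are gone.

On geometries from B3LYP-D3(BJ)/def2-SVP throughout: electronic energies in the gas phase, with barriers from the separated molecules. This step's barrier is 3.8 kcal/mol at B3LYP-D3(BJ)/def2-SVP and 7.4 kcal/mol at ωB97M-V/def2-TZVP: it moves by +3.6 kcal/mol. Eight of ten of the 32 steps of its class computed alike show a move between +2.6 kcal/mol and +4.9 kcal/mol, with a median of +3.8 kcal/mol: this step lies inside that span. In eight of ten or more of these steps the class's median, added to the barrier at B3LYP-D3(BJ)/def2-SVP, gave the barrier at ωB97M-V/def2-TZVP to within 1.2 kcal/mol: on a next step of the class computed alike allow for that much. For this step the sum is 7.6 kcal/mol and the barrier at ωB97M-V/def2-TZVP 7.4 kcal/mol: 0.2 kcal/mol apart, within the allowance; with nothing added the two barriers lie 3.6 kcal/mol apart; this step is one of the 32 steps counted.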